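Look at the reacting atoms in `[CH:1]#[N+:5][O-:2].COC(=O)[C:6](C(F)(F)F)=[O:9]>>COC(=O)[C@:6]1(C(F)(F)F)[O:2][N:5]=[CH:1][O:9]1`: C6 carries a trifluoromethyl group and a methyl ester group, and C1 carries a single hydrogen. The step drawn here, read from left to right, is a 1,3-dipolar cycloaddition of a nitrile oxide to a carbonyl group.

What else can you read off the nitrile oxide? N5 stands between C1 and O2, with the formal positive charge on N5 and the formal negative charge on O2. And the other molecule? Its O9 is double-bonded to C6, and the carbonyl carbon of the ester group is joined directly to C6.

Which bonds must form? Two: C1-O9 forms, and O2-C6 forms. O9-C6 drops to a single bond. C1-N5, drawn triple in the nitrile oxide, is drawn double in the product.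

What do you get? A five-membered ring runs through C6, O2, N5, C1 and O9, and it carries no formal charges. C6 is a stereocentre in the drawn product, bearing O2, O9, the trifluoromethyl group and the ester group.

Every barrier here is an electronic energy at B3LYP-D3(BJ)/def2-SVP; as its zero a barrier has the separated molecules; the geometries are those optimised in the gas phase, and a solvent model enters by single-point energies on them. From the gas phase to a conductor-like polarizable continuum model of acetonitrile this step's barrier goes from 6.3 kcal/mol to 8.1 kcal/mol: the change of medium shifts the barrier by +1.8 kcal/mol. Among the steps counted for the class, 72 in all, the barrier shifts by a median of +2.8 kcal/mol, in eight of ten steps by +2.3 kcal/mol to +3.5 kcal/mol; this step, itself counted, lies below that span. As for a further step of this class, add 2.8 kcal/mol to its barrier in the gas phase to estimate the one in the conductor-like model of acetonitrile, in most cases within 0.7 kcal/mol (so far does the span reach from its median); the margin is on the shift alone, not on how true the continuum model is. This step's barrier by the rule is 6.3 kcal/mol plus 2.8 kcal/mol, which is 9.1 kcal/mol, and the calculation in the conductor-like model of acetonitrile has 8.1 kcal/mol, and that leaves 1.0 kcal/mol, outside the margin; the barrier in the gas phase, left as it is, lies 1.8 kcal/mol from the value computed in the conductor-like model of acetonitrile.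

How often such an estimate holds was counted on some computed cases of the class; for further cases it may hold less often.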